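Question: for the fragmentation `C=[CH:2][C:8](C)(C)[C:6](=O)[OH:7]>>C[C:8](C)=[C:6]=O.C=[CH:2][OH:7]`, describe the step from its structures and state what barrier each level of theory assigns to the one saddle point.

Answer. In the reactant `C=[CH:2][C:8](C)(C)[C:6](=O)[OH:7]` the carbon C8 is quaternary. It carries two methyl groups, the vinyl group through C2, and the carboxyl carbon C6. C6 bears a carbonyl oxygen and the hydroxyl oxygen O7. The products are `C[C:8](C)=[C:6]=O` and `C=[CH:2][OH:7]`. Reading the two sides against each other gives the bonds that must change. C8-C2 breaks, which frees the vinyl group from the quaternary carbon. C6-O7 breaks, which takes the hydroxyl group off the carboxyl carbon. C2-O7 forms, and this puts the hydroxyl group on the vinyl carbon. C8-C6 rises to a double bond, so C6 ends up doubly bonded to C8 on one side and to its carbonyl oxygen on the other. At the saddle point the reacting atoms C2, C8, C6 and O7 form a ring of four atoms. The hydrogen on O7 stays on O7 throughout, as the drawn structures show.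

How high is the climb to this saddle point, and how far does the number depend on the level at which it is evaluated? The saddle point and the minima on both sides of it were optimised at B3LYP-D3(BJ)/def2-SVP, and every other level is a single point on those structures. On conventions, barriers are counted from the minimum at the reactant end of the path; unless something else is named they are given in electronic energy, in the gas phase, at B3LYP-D3(BJ)/def2-SVP.

Going through the levels by name, with the saddle point and the minima on both sides kept as optimised at B3LYP-D3(BJ)/def2-SVP, the barrier in electronic energy above the minimum at the reactant end of the path in the gas phase comes to 95.3 kcal/mol at B3LYP-D3(BJ)/def2-SVP, 95.2 kcal/mol at B3LYP/def2-SVP and 96.9 kcal/mol at ωB97M-V/def2-TZVP. What does the dispersion term contribute between the two entries that share a basis set? Here, at B3LYP-D3(BJ)/def2-SVP, in electronic energy, the D3(BJ) dispersion term moves the barrier, counted from the minimum at the reactant end of the path, by 0.1 kcal/mol, which counts as about the same. What does the change to the remaining level do? According to the calculation, in electronic energy in the gas phase, the change from B3LYP-D3(BJ)/def2-SVP to ωB97M-V/def2-TZVP//B3LYP-D3(BJ)/def2-SVP raises the barrier, counted from the minimum at the reactant end of the path, by 1.6 kcal/mol.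

And what is the energy balance of the step itself? At the geometry's own level the step has a 41.0 kcal/mol reaction energy in electronic energy between the minima at the two ends of the path at B3LYP-D3(BJ)/def2-SVP in the gas phase. With the dispersion term left out, the calculation finds a 38.8 kcal/mol reaction energy in electronic energy between the minima at the two ends of the path at B3LYP/def2-SVP//B3LYP-D3(BJ)/def2-SVP in the gas phase. The single points at the remaining level yield a 42.4 kcal/mol reaction energy in electronic energy between the minima at the two ends of the path at ωB97M-V/def2-TZVP//B3LYP-D3(BJ)/def2-SVP in the gas phase.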